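Start with what is drawn, and take nothing further on trust: `COC(=O)[N-:2][N+:8](C)=[CH2:9].CC(=O)N[CH:5]=[CH2:6]>>COC(=O)[N:2]1[N:8](C)[CH2:9][C@@H:5](NC(C)=O)[CH2:6]1`. N2 carries a formal negative charge and the methoxycarbonyl group. Its neighbour N8 carries a formal positive charge and a methyl group, and is double-bonded to the methylene end C9. In the alkene, C5 bears the acetamido group through that group's nitrogen, and C6 is a bare methylene end. As drawn, from left to right, this step is a 1,3-dipolar cycloaddition of an azomethine imine to an alkene. Two bonds form, C9-C5 and N2-C6. C9-N8 drops to a single bond, and C5-C6 drops to a single bond. The product holds a five-membered ring of N2, N8, C9, C5 and C6, with the acetamido group on C5.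

What has to be known next? How high does the saddle point stand above the two separated molecules? And how far does that number differ from one level of theory to another? The saddle point in question is endo. It and the minima on both sides were optimised at B3LYP-D3(BJ)/def2-SVP, and every other level is a single point on those geometries. Unless the sentence names something else, read every energy as electronic energy at B3LYP-D3(BJ)/def2-SVP in the gas phase and every barrier as measured from the separated molecules.

What does a second basis set alone do to the barrier? From B3LYP-D3(BJ)/def2-SVP to B3LYP-D3(BJ)/6-31G(d)//B3LYP-D3(BJ)/def2-SVP the barrier, counted from the separated molecules, moves by 0.0 kcal/mol: the two values count as about the same; both barriers are in electronic energy in the gas phase. And a third basis set, still with the same method? With B3LYP-D3(BJ)/def2-SVP as the reference, B3LYP-D3(BJ)/def2-TZVP//B3LYP-D3(BJ)/def2-SVP gives a barrier, counted from the separated molecules, that is 4.7 kcal/mol higher, in electronic energy in the gas phase. What happens if the method is exchanged as well? With B3LYP-D3(BJ)/def2-SVP as the reference, M06-2X/6-311+G(d,p)//B3LYP-D3(BJ)/def2-SVP gives a barrier, counted from the separated molecules, that is 3.5 kcal/mol higher, in electronic energy in the gas phase. And that same method with another basis set? With B3LYP-D3(BJ)/def2-SVP as the reference, M06-2X/def2-TZVP//B3LYP-D3(BJ)/def2-SVP gives a barrier, counted from the separated molecules, that is 6.0 kcal/mol higher, in electronic energy in the gas phase.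

A shift leaves open the height it starts from, and that height still has to be brought in. The starting value is a barrier of 2.4 kcal/mol above the separated molecules, in electronic energy at B3LYP-D3(BJ)/def2-SVP in the gas phase. In the same order, the saddle point next stands at a barrier of 2.4 kcal/mol above the separated molecules, in electronic energy at B3LYP-D3(BJ)/6-31G(d)//B3LYP-D3(BJ)/def2-SVP in the gas phase. Then comes a barrier of 7.1 kcal/mol above the separated molecules, in electronic energy at B3LYP-D3(BJ)/def2-TZVP//B3LYP-D3(BJ)/def2-SVP in the gas phase. The computed value after that is a barrier of 5.9 kcal/mol above the separated molecules, in electronic energy at M06-2X/6-311+G(d,p)//B3LYP-D3(BJ)/def2-SVP in the gas phase. The round closes with a barrier of 8.4 kcal/mol above the separated molecules, in electronic energy at M06-2X/def2-TZVP//B3LYP-D3(BJ)/def2-SVP in the gas phase.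

What do the same levels make of the two ends of the path? The calculation assigns the step a -46.6 kcal/mol reaction energy between the separate, relaxed molecules of the two sides, in electronic energy at B3LYP-D3(BJ)/def2-SVP in the gas phase. Beside it stands a -46.7 kcal/mol reaction energy between the separate, relaxed molecules of the two sides, in electronic energy at B3LYP-D3(BJ)/6-31G(d)//B3LYP-D3(BJ)/def2-SVP in the gas phase. The next entry is a -38.8 kcal/mol reaction energy between the separate, relaxed molecules of the two sides, in electronic energy at B3LYP-D3(BJ)/def2-TZVP//B3LYP-D3(BJ)/def2-SVP in the gas phase. The step then carries a -49.9 kcal/mol reaction energy between the separate, relaxed molecules of the two sides, in electronic energy at M06-2X/6-311+G(d,p)//B3LYP-D3(BJ)/def2-SVP in the gas phase. The remaining value is a -46.8 kcal/mol reaction energy between the separate, relaxed molecules of the two sides, in electronic energy at M06-2X/def2-TZVP//B3LYP-D3(BJ)/def2-SVP in the gas phase.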